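`CC(C)(C)[C@:2]1(C)[CH:4]=[CH:9][O:3]1>>CC(C)(C)/[C:2](C)=[CH:4]/[CH:9]=[O:3]` and `COc1ccc([C@:2]2(C)[CH:4]=[CH:9][O:3]2)cc1>>COc1ccc(/[C:2](C)=[CH:4]/[CH:9]=[O:3])cc1`.

The two reactions shown share their class: either one, taken from left to right as drawn, is a four-electron ring opening of a 2H-oxete.

One swap separates the two: the group on C2 is a tert-butyl group in the tert-butyl member and a 4-methoxyphenyl group in the 4-methoxyphenyl member. Left-hand side, in each member: a four-membered ring with one oxygen in it. Going round that ring: C2, C4, C9, O3, back to C2, with the ring double bond between C4 and C9 and C2 as the saturated ring carbon. Right-hand side, in each member: an open chain with no ring left from those atoms, ending in an aldehyde at C9. Bond changes, the same for both: O3-C2 breaks, so the ring is gone. C4-C2 rises to a double bond, O3-C9 rises to a double bond, and C9-C4 drops to a single bond. The changed group stands directly on C2, an atom whose bonds change, on both sides of each reaction. On the left, C2 is one end of the bond that breaks; on the right, it is one end of the new double bond to C4. In the 4-methoxyphenyl member, a ring carbon is what touches C2, and the methoxy group sits para to that carbon, further off.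

Both reaction energies are defined alike: the difference between the reactant and the product, each at its lowest located minimum, with the left-hand side subtracted; reaction energies are ranked with their signs, the more negative being the lower, and not ranked at 1.0 kcal/mol or less apart; the level B3LYP-D3(BJ)/def2-SVP and electronic energy are common to the four reaction energies; the four numbers rest on the structures optimised in the gas phase.

In the gas phase the tert-butyl member shows a reaction energy of -25.8 kcal/mol, the 4-methoxyphenyl member one of -30.7 kcal/mol: the 4-methoxyphenyl member is lower in reaction energy by 4.9 kcal/mol.

Taken in a conductor-like polarizable continuum model of acetonitrile, the reaction energy is -27.1 kcal/mol in the tert-butyl member's case and -32.0 kcal/mol in the 4-methoxyphenyl member's: the 4-methoxyphenyl member is lower in reaction energy by 4.9 kcal/mol.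

The difference, the 4-methoxyphenyl member's reaction energy less the tert-butyl member's, is itself a reaction energy: that of a formal exchange, the 4-methoxyphenyl member's reaction run forwards and the tert-butyl member's run backwards.

Between the gas phase and the conductor-like model of acetonitrile the shifts in reaction energy are -1.3 kcal/mol for the tert-butyl member, -1.3 kcal/mol for the 4-methoxyphenyl member: the difference stays at -4.9 kcal/mol, the same to the tenth.

The count for this class covers 368 pairs built from 264 reactions: the median shift of a reaction energy is 1.0 kcal/mol in size, the median change of a difference 0.6 kcal/mol; eight in ten differences change by 1.1 kcal/mol or less; a lower member is named in the gas phase in 303 pairs; in the conductor-like model of acetonitrile that member stays lower in 289, gives way in none, and the call is too close in 14; that count includes this pair.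

For one more pair from the class, carry the difference in the gas phase over unchanged; eight times out of ten the difference in the conductor-like model of acetonitrile lies within 1.1 kcal/mol of that; the lower member stays the lower in 289 of 303 pairs that can be ranked; one reaction energy alone shifts by 1.0 kcal/mol in the median, more than the 0.6 kcal/mol of a difference but short of double; the counts compare one setting with the other and give no verdict on the continuum model.

In this pair the difference is the same to the tenth at both settings, within the rule's 1.1 kcal/mol; the ranking is the same both times: the 4-methoxyphenyl member lies lower in the gas phase and in the conductor-like model of acetonitrile.

How often such an estimate holds was counted on some computed cases of the class; for further cases it may hold less often.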